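`C[C:5]1=[CH:1][C@H:9]2[C:3](=O)[O:2][C@@H:10]1[C:7](c1ccco1)=[CH:6]2`

Start with the bonds that have to be made and broken, and look at C9-C3 and C10-O2 in `C[C:5]1=[CH:1][C@H:9]2[C:3](=O)[O:2][C@@H:10]1[C:7](c1ccco1)=[CH:6]2>>C[c:5]1[cH:1][cH:9][cH:6][c:7](-c2ccco2)[cH:10]1.O=[C:3]=[O:2]`. The step drawn here, read from left to right, is a retro-Diels-Alder loss of carbon dioxide from the bicyclic adduct of a 2-pyrone and an alkyne. What happens to those two bonds? Both break, and you find no new bond: each pair of labelled atoms bonded on the right is bonded already on the left.

What is the molecule on the left? C9 and C10 are its bridgeheads, each with one hydrogen, and three bridges of two atoms join them: C1 and C5 with a double bond between them, C6 and C7 with another, and C3 and O2, an ester link in which C3 also carries a carbonyl oxygen. C5 bears a methyl group. C7 bears a furan ring, attached through the ring carbon next to the furan oxygen. C1 and C6 each carry one hydrogen.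

And on the right? You have two molecules. One is carbon dioxide, built from C3, O2 and the carbonyl oxygen, and there O2-C3 rises to a double bond. The other is a benzene ring whose six carbons run C5, C1, C9, C6, C7, C10, which places C10 between the carbon with the methyl group and the carbon with the furan ring. C9-C1, C9-C6, C5-C10 and C10-C7, all single on the left, gain double-bond character. C1-C5 and C6-C7, drawn double on the left, are bonds of the benzene ring on the right.

A reaction energy is the difference between the separate, relaxed molecules of the two sides; one set of geometries, optimised at B3LYP-D3(BJ)/def2-SVP, serves both levels; all energies are electronic energies in the gas phase. For this step the calculation gives a reaction energy of -44.8 kcal/mol at B3LYP-D3(BJ)/def2-SVP and of -41.1 kcal/mol at ωB97M-V/def2-TZVP: the reaction energy shifts by +3.7 kcal/mol. Among the 367 steps counted for this class, the same change of level shifts the reaction energy by +3.6 kcal/mol in the median, by +3.0 kcal/mol to +4.4 kcal/mol in eight of ten; this step, one of those counted, lies inside that span. As to a further step of the class, the reaction energy at ωB97M-V/def2-TZVP is estimated as the one at B3LYP-D3(BJ)/def2-SVP plus 3.6 kcal/mol, give or take 0.8 kcal/mol, as far as that span reaches from the median; it is the shift's spread that the margin measures: how near either level comes to the true value is another matter. For this step the rule yields -44.8 kcal/mol plus 3.6 kcal/mol, that is -41.2 kcal/mol; the value computed at ωB97M-V/def2-TZVP is -41.1 kcal/mol; 0.1 kcal/mol apart, inside the margin.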